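`COc1cccc([C:4]#[CH:5])c1.C[S:2][OH:7]`

C4-H7, C5-S2 and O7-H7: those are the three bonds to find in this drawing, `COc1cccc([C:4]#[CH:5])c1.C[S:2][OH:7]>>COc1cccc(/[CH:4]=[CH:5]/[S@@:2](C)=[O:7])c1`. As drawn, from left to right, this step is a syn addition of a sulfenic acid to an alkyne over five centres, giving the vinyl sulfoxide. What do you have on the left? One molecule is `[CH:5]#[C:4]c1cccc(OC)c1`, an aryl alkyne: a benzene ring bearing the triple bond C4-C5, with a methoxy group meta to that alkyne. The other is `C[S:2][OH:7]`, methanesulfenic acid, a small chain in which S2 carries a methyl group and O7 carries H7. And on the right? You have one molecule, `COc1cccc(/[CH:4]=[CH:5]/[S@@:2](C)=[O:7])c1`. Which bonds are new there? C4-H7 and C5-S2 are new, and O7-H7 is gone. Which alkyne carbon takes which atom? H7 ends on C4, the carbon that bears the aryl ring. S2 ends on C5, the end carbon of the alkyne, the one with a hydrogen of its own. What does the drawing show between those two carbons? C4-C5 is drawn triple on the left and double on the right, with the aryl ring and the sulfur trans across it and H7 and S2 on the same side. What about the sulfur? Its link to oxygen is drawn single in the acid and double in the sulfoxide. In the product S2 is a stereocentre, drawn as one of its two mirror forms. In this class two molecules become one; both reaction energies are taken between the separate, relaxed molecules of the two sides, the reactant side's energy being taken off the product side's; everything here is at B3LYP-D3(BJ)/def2-SVP in the gas phase, the geometries and harmonic frequencies too; free energies are for ideal gases at 298.15 K, each species at 1 atm. In electronic energy the reaction energy is -26.4 kcal/mol, in free energy -11.5 kcal/mol: this step's correction comes to +14.9 kcal/mol. By itself the entropy term is +12.8 kcal/mol: of two molecules' translation and rotation only one molecule's is left in the product; the remaining +2.1 kcal/mol of the correction comes from zero-point energy and thermal enthalpy. Leaving the class aside and counting all 22,021 computed steps in which two molecules become one, none larger than 28 non-hydrogen atoms, the correction has a median of +18.1 kcal/mol, and four in five lie between +16.1 kcal/mol and +19.7 kcal/mol; for a similar step of a class not counted here: add 18.1 kcal/mol to its electronic reaction energy; margin 2.0 kcal/mol. The margin is too narrow for some kinds of joining, though, whose correction is only about 15 kcal/mol. Narrowed to this class (289 counted steps) the median correction is +15.2 kcal/mol and four in five fall between +14.0 kcal/mol and +16.5 kcal/mol; this step lies inside that range. Knowing the class sharpens the estimate: add 15.2 kcal/mol to the electronic reaction energy of a further step to reach the one in free energy, margin 1.3 kcal/mol, that range's farthest reach from its median; the two margins come from how far the corrections scatter; the error of the level itself is in neither. The coarser rule, worked on this step, gives -8.3 kcal/mol where the calculation has -11.5 kcal/mol: 3.2 kcal/mol apart, outside the coarser rule's margin of 2.0 kcal/mol. By the class's median, -26.4 kcal/mol plus 15.2 kcal/mol, the estimate for this step is -11.2 kcal/mol: a gap of 0.3 kcal/mol to the computed -11.5 kcal/mol, inside the class's margin of 1.3 kcal/mol; of the two the class's rule lands nearer.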